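The problem as set: take `[H]/N=[C:9](\[CH:8]=C)[CH2:7][C:3](=O)CN>>N=[C:9]=[CH2:7].C=[CH:8][C:3](=O)CN`. How high is the barrier above the reactant, and how long are C3-C8, C7-C3 and C9-C8 at the transition state? The convention comes next.

The RGD1 data set gives the saddle point and the energies: electronic energies at B3LYP-D3/TZVP in the gas phase, each side as the set optimised it, each molecule on its own. Ours, on the set's geometries, are the bond orders (Wiberg, IAO basis) and the IAO charges, at B3LYP-D3(BJ)/def2-SVP. The set assigned the saddle point to this reaction with a trained classifier, and it reports no path followed from it at a DFT level.

I read the structures. In the reactant, C9 is the imine carbon. It bears the vinyl carbon C8 and the methylene carbon C7. C7 is bonded to the carbonyl carbon C3. In the products, C3 is bonded to C8, and C9 keeps C7 and the nitrogen. I commit: C3-C8 forms, C7-C3 breaks, C9-C8 breaks. The four atoms C3, C7, C9 and C8 make a ring of four at the saddle point.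

Now the height. The forecaster reasoned that orbitals would overlap poorly in so small a ring. It thought that the acyl carbon and the nitrogen lone pair would help somewhat, and it expected a high barrier all the same. The calculation gives an 85.4 kcal/mol barrier above the reactant. On the barrier: the blind forecast of 62.0 kcal/mol for the barrier was 23.4 kcal/mol too low. The calculation also gives a 28.4 kcal/mol reaction energy. For the back reaction it gives a reverse barrier of 57.0 kcal/mol above the separate products.

Now the geometry. The forecaster expected both breaking bonds to be well stretched but not gone. It reasoned that C7-C3 would be the longer one, since the acyl group would already be partly bonded to C8. It thought that C9-C8 would stay shorter, because C8 would keep its vinyl character and C9 would become linear only late. The calculated saddle point shows C3-C8 at 1.73 Å and C7-C3 at 1.62 Å and C9-C8 at 2.13 Å at the transition state. On the acyl bond: the forecast of 2.10 Å for C7-C3 was 0.48 Å too long. On the vinyl bond: the forecast of 1.98 Å for C9-C8 was 0.15 Å too short, which counts as a hit.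

How do the two breaking bonds compare? In length, C7-C3 at the transition state, 1.62 Å, is shorter than C9-C8, 2.13 Å. In bond order, the bond order of C7-C3 at the transition state, 0.79, is larger than that of C9-C8, 0.28. On how far each has come: C7-C3 stands at 18% of its change in bond order at the transition state, and C9-C8 stands at 74% of its change in bond order. For the new bond, C3-C8 stands at 65% of its change in bond order.

Answer: a barrier of 85.4 kcal/mol above the reactant at B3LYP-D3/TZVP; C3-C8 at 1.73 Å and C7-C3 at 1.62 Å and C9-C8 at 2.13 Å at the transition state.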